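Groups at the reacting atoms, as drawn in `O=[C:1]=[CH2:4].CC[CH2:2][NH2:9]>>O=[CH:1][CH3:4].[H]/[N:9]=[CH:2]/CC`: an ethyl group sits on C2, and an oxygen is doubly bonded to C1. Two carbon-hydrogen bonds form, a carbon-hydrogen bond breaks, a hydrogen-nitrogen bond breaks, a carbon-nitrogen single bond becomes a double bond and a carbon-carbon double bond becomes a single bond: this step and the other members of its class, steps that start from two molecules, taken from a public data set and computed anew, share this pattern of bonds. The sorting looks at the changing bonds and at which of them share an atom, at nothing beyond in the molecules; the members hold up to 10 non-hydrogen atoms. On the left stand two molecules: ketene, with C1 between the oxygen and the methylene end C4, and propylamine, whose carbon C2 bears N9 and two hydrogens, H2 among them, while N9 bears H9 and one further hydrogen. Two hydrogens pass from the amine to the ketene. H2 passes from C2 to C1: C2-H2 breaks and C1-H2 forms. H9 passes from N9 to C4: N9-H9 breaks and C4-H9 forms. C2-N9, the bond between the two atoms that give up hydrogen, rises to a double bond, and C4-C1 drops to a single bond. At the saddle point the reacting atoms C1, H2, C2, N9, H9 and C4 form a ring of six atoms. On the right stand acetaldehyde, with H2 as the aldehyde hydrogen on C1 and C4 now a methyl carbon, and the imine of propanal, with C2 bearing one hydrogen beside its ethyl group and N9 bearing one hydrogen. The geometries come from B3LYP-D3(BJ)/def2-SVP; the barriers, electronic energies in the gas phase, count from the separated molecules. 49.1 kcal/mol at M06-2X/def2-TZVP, 49.0 kcal/mol at ωB97M-V/def2-TZVP: this step's barrier moves by -0.1 kcal/mol between the two. The 62 steps of its class computed alike show +0.6 kcal/mol in the median for that change, eight of ten between -0.1 kcal/mol and +1.1 kcal/mol: this step lies at the lower edge of that span. A median move of +0.6 kcal/mol is less than the scatter around it: the allowance counts for more than the median; take the barrier at M06-2X/def2-TZVP of a next step computed alike and add the median of its class; the barrier at ωB97M-V/def2-TZVP should lie within 0.7 kcal/mol of that: the sum lay that near in eight of ten or more of the steps counted. On this step itself the barrier at M06-2X/def2-TZVP lies 0.1 kcal/mol from the one at ωB97M-V/def2-TZVP; the median added brings it to 49.7 kcal/mol, 0.7 kcal/mol away: within the allowance; here the barrier at M06-2X/def2-TZVP taken as it is lies nearer than the sum. This step is one of the 62 steps counted.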